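Read the groups off the drawing: `CS/[CH:6]=[CH:7]/[CH:9]=[CH2:2].C[C:8](C=O)=[CH2:1]>>CS[C@H:6]1[CH:7]=[CH:9][CH2:2][C@:8](C)(C=O)[CH2:1]1`. A methylthio group sits on C6, at one end of the chain C6, C7, C9, C2, and C2 is a bare methylene end. In the other molecule C8 carries a methyl group and a formyl group, and its neighbour C1 is a bare methylene end. Two new bonds form, C2-C8 and C6-C1, and a six-membered ring closes. C9-C7 rises to a double bond, while C7-C6, C2-C9 and C8-C1 each drop to a single bond. As drawn, from left to right, this step is a Diels-Alder reaction.

The forecaster reasoned that turning pi bonds into sigma bonds should strongly favour the product. It thought the lost conjugation of the sulfur lone pair and the new quaternary centre at C8 would trim that gain. The forecaster expected a donor at one end of the diene and an acceptor on the dienophile to make a favourable pairing. It also reasoned that joining the sulfur-bearing C6 to the unsubstituted C1 should give polarization less to work with. The methyl group on C8 should make the approach to that carbon harder and push the barrier up.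

To put numbers on this, unless the sentence names something else, read every energy as electronic energy at ωB97M-V/def2-TZVP on geometries from B3LYP-D3(BJ)/def2-SVP in the gas phase and every barrier as measured from the separated molecules. The calculation gives a 20.4 kcal/mol barrier above the separated molecules, in electronic energy at ωB97M-V/def2-TZVP//B3LYP-D3(BJ)/def2-SVP in the gas phase. The blind forecast of 22.0 kcal/mol for the barrier in electronic energy above the separated molecules at ωB97M-V/def2-TZVP//B3LYP-D3(BJ)/def2-SVP in the gas phase was 1.6 kcal/mol too high, which counts as a hit.

There is also a second place to start counting. That zero carries a 21.0 kcal/mol barrier above the complex of the two partners, in electronic energy at ωB97M-V/def2-TZVP//B3LYP-D3(BJ)/def2-SVP in the gas phase. The two zeros can also be compared on the level that produced the geometries. Counted from the complex of the two partners the barrier in electronic energy at B3LYP-D3(BJ)/def2-SVP in the gas phase is 3.6 kcal/mol higher than counted from the separated molecules. One caution: in a basis of this size each partner borrows the other's basis functions once the two are close, which lowers the complex and the transition state by a few kcal/mol against the separated molecules (basis-set superposition).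

Now keep the geometries and change the method. Side by side, with the saddle point and the minima on both sides kept as optimised at B3LYP-D3(BJ)/def2-SVP, the barrier in electronic energy above the separated molecules in the gas phase comes to 13.7 kcal/mol at B3LYP-D3(BJ)/def2-SVP, 24.7 kcal/mol at B3LYP/6-31G(d), 13.1 kcal/mol at B3LYP-D3(BJ)/6-31G(d), 17.8 kcal/mol at ωB97X-D/def2-SVP and 20.4 kcal/mol at ωB97M-V/def2-TZVP. Step by step, going from B3LYP-D3(BJ)/def2-SVP to B3LYP/6-31G(d)//B3LYP-D3(BJ)/def2-SVP, in electronic energy in the gas phase, raises the barrier, counted from the separated molecules, by 11.0 kcal/mol. Likewise, going from B3LYP-D3(BJ)/def2-SVP to B3LYP-D3(BJ)/6-31G(d)//B3LYP-D3(BJ)/def2-SVP, in electronic energy in the gas phase, moves the barrier, counted from the separated molecules, by 0.6 kcal/mol: the two values count as about the same. By the same count, going from B3LYP-D3(BJ)/def2-SVP to ωB97X-D/def2-SVP//B3LYP-D3(BJ)/def2-SVP, in electronic energy in the gas phase, raises the barrier, counted from the separated molecules, by 4.1 kcal/mol.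

Solvent comes last. The barrier, counted from the separated molecules, moves by 0.5 kcal/mol on the way from the gas phase into a conductor-like polarizable continuum model of toluene, at B3LYP-D3(BJ)/def2-SVP, in electronic energy: the two values count as about the same; the barrier, counted from the separated molecules, moves by 0.5 kcal/mol on the way from the gas phase into the SMD (solvation model based on density) continuum model of toluene, at B3LYP-D3(BJ)/def2-SVP, in electronic energy: the two values count as about the same. For the polar medium, the barrier, counted from the separated molecules, moves by 1.0 kcal/mol on the way from the gas phase into a conductor-like polarizable continuum model of acetonitrile, at B3LYP-D3(BJ)/def2-SVP, in electronic energy: the two values count as about the same; the barrier, counted from the separated molecules, moves by 0.7 kcal/mol on the way from the gas phase into the SMD (solvation model based on density) continuum model of acetonitrile, at B3LYP-D3(BJ)/def2-SVP, in electronic energy: the two values count as about the same.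

That leaves where the step leads. The path has a reaction energy of -40.8 kcal/mol between the minima at the two ends of the path, in electronic energy at ωB97M-V/def2-TZVP//B3LYP-D3(BJ)/def2-SVP in the gas phase. The geometry's own level has a reaction energy of -35.1 kcal/mol between the minima at the two ends of the path, in electronic energy at B3LYP-D3(BJ)/def2-SVP in the gas phase. The free molecules have a reaction energy of -41.8 kcal/mol between the separate, relaxed molecules of the two sides, in electronic energy at ωB97M-V/def2-TZVP//B3LYP-D3(BJ)/def2-SVP in the gas phase. The blind forecast of -35.0 kcal/mol for the reaction energy in electronic energy between the separate, relaxed molecules of the two sides at ωB97M-V/def2-TZVP//B3LYP-D3(BJ)/def2-SVP in the gas phase was 6.8 kcal/mol too high.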